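`C[C:4](C)=[CH2:2].N[CH:3](N)[CH3:6]`

Ring of six reacting atoms at the saddle point, running C4, H3, C3, C6, H6, C2 and back to C4, in this reaction: `C[C:4](C)=[CH2:2].N[CH:3](N)[CH3:6]>>N[C:3](N)=[CH2:6].C[CH:4](C)[CH3:2]`. The class of this step gathers steps that start from two molecules, drawn from a public data set and recomputed at one level, in each of which, as here, two carbon-hydrogen bonds form, two carbon-hydrogen bonds break, a carbon-carbon single bond becomes a double bond and a carbon-carbon double bond becomes a single bond. Membership goes by the changing bonds and by which of them share an atom, not by what else the molecules bear; the largest member has 10 non-hydrogen atoms.

Note to self, the partners first. The left one is isobutene: C2 is its terminal methylene carbon, double-bonded to C4, and C4 carries two methyl groups and no hydrogen. The right one is a diamine on a saturated two-carbon chain: C3 carries two amino groups and a single hydrogen, H3, and is bonded to C6. C6 is a methyl carbon, and H6 is one of its three hydrogens. The four carbons of the ring are C2, C3, C4 and C6, and both nitrogens stand on C3.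

Now the bonds. H3 is the hydrogen on C3: C3-H3 breaks and C4-H3 forms. H6 is the hydrogen on C6: C6-H6 breaks and C2-H6 forms. In the same step C3-C6 rises to a double bond and C4-C2 drops to a single bond. New in the products: a diaminoethene, with C3 bearing its two amino groups and C6 two hydrogens, and isobutane, where C4 now bears the former H3 and C2 is a methyl carbon with the former H6 as its third hydrogen.

The two barriers are taken from the separated molecules; one level serves throughout, B3LYP-D3(BJ)/def2-SVP, for geometries and harmonic frequencies too; free energies are for ideal gases at 1 atm each, 298.15 K; in this class two molecules meet at the saddle point. A free energy of activation holds more than the electronic barrier: the changes in zero-point energy and thermal enthalpy, and the entropy change times minus the temperature. In electronic energy the barrier is 43.4 kcal/mol, in free energy 51.6 kcal/mol: this step's correction comes to +8.2 kcal/mol. Taken alone the entropy term amounts to +12.3 kcal/mol; joining two freely moving molecules into one unit at the saddle point trades translation and rotation for vibration. Counted over 74 of the class's steps, the correction has a median of +8.1 kcal/mol; the middle four fifths reach from +7.2 kcal/mol to +9.0 kcal/mol; the step told here lies inside that range. The rule to carry over: electronic barrier plus 8.1 kcal/mol gives the barrier in free energy, within 0.9 kcal/mol for at least four in five counted steps. This step's own sum, 51.5 kcal/mol, misses the computed 51.6 kcal/mol by 0.1 kcal/mol: inside the margin. With the geometries unchanged, a better level, ωB97M-V/def2-TZVP, gives this step an electronic barrier of 54.4 kcal/mol.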